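Start with what sits on and next to the atoms that react: `CO[c:3]1[cH:8][cH:6][cH:2]c(=O)[o:1]1.CO[C:5]#[C:4]C>>CO[C@@:3]12[CH:8]=[CH:6][C@@H:2](C(=O)[O:1]1)[C:5](OC)=[C:4]2C`. The step drawn here, read from left to right, is a Diels-Alder reaction of a 2-pyrone with an alkyne. On the pyrone, C3 carries a methoxy group and is bonded to the ring oxygen O1, while C2, at the other end of the reacting stretch, carries one hydrogen and is bonded to the carbonyl carbon. Between them stand C8 and C6, each with one hydrogen. The alkyne has a methoxy group on C5 and a methyl group on C4. C2-C5 forms, joining the methoxy-bearing alkyne carbon to the ring carbon next to the carbonyl. C3-C4 forms, joining the methyl-bearing alkyne carbon to the ring carbon that holds the methoxy group. C5-C4 goes from a triple bond to a double bond. C6-C8 rises to a double bond, and C2-C6 and C8-C3 each drop to a single bond. The product has a six-membered carbon ring, bridged from C2 to C3 by the carbonyl carbon and O1. Every barrier here is an electronic energy at B3LYP-D3(BJ)/def2-SVP; barriers are heights above the separated molecules; a solvent model enters by single points alone, on the geometries optimised in the gas phase. In the gas phase this step's barrier is 20.1 kcal/mol; in a conductor-like polarizable continuum model of acetonitrile it is 21.8 kcal/mol; the shift with the change of medium is +1.7 kcal/mol. Looking at all 389 counted steps of this class, the median of the shifts is +1.3 kcal/mol, and +0.4 kcal/mol to +2.2 kcal/mol is the span of eight in ten; this step belongs to those counted and lies within that span. Where a further step of this class comes in, the class's rule gives that step's barrier in the conductor-like model of acetonitrile as the one in the gas phase plus 1.3 kcal/mol; the margin on that is 0.9 kcal/mol, the farthest that the span runs from its median; the margin speaks of the shift alone and leaves open whether the continuum model is right; more than half of the median shift is margin here (0.9 kcal/mol of 1.3 kcal/mol): the direction carries to a further step, the size much less so. Worked through for this step, 20.1 kcal/mol plus 1.3 kcal/mol equals 21.4 kcal/mol; the calculation in the conductor-like model of acetonitrile gives 21.8 kcal/mol, and that leaves 0.4 kcal/mol, inside the margin; without the 1.3 kcal/mol of the rule the gap is 1.7 kcal/mol.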